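On the alkene `CS[C:1](C)=[CH2:7]`, C1 carries a methylthio group and a methyl group, while C7 is a bare methylene end. On the ring `O=c1o[cH:9][cH:8][cH:3][cH:2]1`, C2 stands next to the carbonyl carbon and C9 next to the ring oxygen; C2, C3, C8 and C9 each carry one hydrogen. The product is `CS[C@:1]1(C)[C@H:2]2C(=O)O[C@H:9]([CH:8]=[CH:3]2)[CH2:7]1`. The step drawn here, read from left to right, is a Diels-Alder reaction of a 2-pyrone with an alkene. C2 and C9 are the two ends of the carbon run C2, C3, C8, C9. Two bonds form. C2-C1 forms between the ring carbon next to the carbonyl and the alkene carbon that bears sulfur. C9-C7 forms between the ring carbon next to the ring oxygen and the methylene end. C1-C7 drops to a single bond. In the ring, C2-C3 and C8-C9 drop to single bonds, and C3-C8 rises to a double bond. The product is a bridged bicyclic compound with C2 and C9 as its bridgeheads. Three bridges of two atoms run between them: C3 and C8, the carbonyl carbon and the ring oxygen, and C1 and C7. The drawing defines the configuration at C1, C2 and C9. A reaction energy is the difference between the separate, relaxed molecules of the two sides; the comparison is of electronic energies in the gas phase; the geometries come from B3LYP-D3(BJ)/def2-SVP and stay the same at both levels. At B3LYP-D3(BJ)/def2-SVP this step's reaction energy is -24.6 kcal/mol; at B3LYP-D3(BJ)/def2-TZVP it is -17.5 kcal/mol; the shift is +7.1 kcal/mol. In this class, with 317 steps counted, the shift has its median at +7.0 kcal/mol; +6.2 kcal/mol to +8.4 kcal/mol holds eight of ten; among those counted, this step lies inside that span. Given a further step of the class, the class's rule gives that step's reaction energy at B3LYP-D3(BJ)/def2-TZVP as the one at B3LYP-D3(BJ)/def2-SVP plus 7.0 kcal/mol, with a margin of 1.4 kcal/mol (how far that span reaches from its median); what the margin covers is the shift's spread among the counted steps, not the error of either level. On this step: -24.6 kcal/mol plus 7.0 kcal/mol gives -17.6 kcal/mol; the calculation at B3LYP-D3(BJ)/def2-TZVP has -17.5 kcal/mol; the difference, 0.1 kcal/mol, is inside the margin. On the same geometries the more reliable ωB97M-V/def2-TZVP gives this step a reaction energy of -29.2 kcal/mol.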